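In `CCC[C@@:2]1([N:7](C)C)[N:6]=[N:3]1>>CCC[C:2][N:7](C)C.[N:6]#[N:3]`, the bonds to be broken are C2-N6 and C2-N3, and N6-N3 rises to a triple bond. As drawn, from left to right, this step is a loss of dinitrogen from a diazirine to a carbene. The reactant is one molecule built around a three-membered ring of one carbon and two nitrogens. The ring carbon is C2. The two ring nitrogens are N6 and N3, joined to each other by a double bond and each joined to C2 by a single bond. C2 is a saturated carbon with four neighbours: N6, N3, the nitrogen N7 and the methylene end of a straight propyl chain. N7 is an amine nitrogen with three neighbours: C2 and two methyl groups. No atom carries a formal charge in any of the drawn species.

Both bonds that break start at the same atom, C2, and they end at the two atoms of one unit, N6 and N3. All the bonds that change in the drawing therefore lie among the three ring atoms, apart from the question of C2-N7, which is drawn as a single bond on both sides of the arrow. One molecule on the left gives two on the right. The first of these is `[N:6]#[N:3]`, in which N6 and N3 are bound to each other alone. The second is `CCC[C:2][N:7](C)C`, in which C2 is divalent and neutral, with two neighbours, the propyl chain and N7. The ring is gone, and of the four electron pairs drawn among the ring atoms of the reactant, three now lie between N6 and N3 and one stays on C2. The propyl chain and the two methyl groups on N7 keep all their bonds as drawn.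

Counted from the reactant at its lowest located minimum; in this class one molecule passes through the saddle point; all at B3LYP-D3(BJ)/def2-SVP, geometries and harmonic frequencies too, as an ideal gas at 298.15 K and 1 atm. The Gibbs free energy of activation is the electronic barrier plus the changes in zero-point energy and thermal enthalpy, plus the entropy term, which is minus the temperature times the change in entropy. 17.1 kcal/mol in electronic energy, 15.1 kcal/mol in free energy: a correction of -2.0 kcal/mol. By itself the entropy term is -0.6 kcal/mol: on one molecule's way to the saddle point, translation and nearly all rotation stay as they were. Over 53 counted reactions of the class: a median of -2.1 kcal/mol, -2.8 kcal/mol to -1.3 kcal/mol for four in five; here it lies inside that range. For a further reaction of the class: its electronic barrier less 2.1 kcal/mol, margin 0.8 kcal/mol: enough in at least four of five counted reactions. Here: 15.0 kcal/mol with the median correction, 15.1 kcal/mol by the calculation: 0.1 kcal/mol apart, inside the margin.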